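The question: how high is the barrier for the step that turns `C[N+](C)([O-])CCC(=O)C(F)(F)F` into `CN(C)O` and `C=CC(=O)C(F)(F)F`, and what does its transition state look like?

The forecaster saw the structures, the bonds that change, the level, the medium and what was asked; it saw no number of the calculation. The structures read as follows. In `C[N+:4](C)([O-:3])[CH2:1][CH2:2]C(=O)C(F)(F)F`, N4 bears two methyl groups, O3 and C1. O3 carries the formal negative charge and N4 the formal positive one. C1 is joined to C2, and C2 bears H2 and the carbonyl carbon of the trifluoromethyl ketone. In this step H2-O3 forms, H2-C2 and C1-N4 break, and C2-C1 rises to a double bond. In the transition state, the ketone carbonyl group is s-cis to the forming C2-C1 double bond.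

The forecaster reasoned that O3 should take H2 from C2 in one concerted event. It expected C1-N4 to break during that same event. The forecaster argued that the trifluoromethyl ketone on C2 should make H2 more acidic. It reasoned that carbanion-like character at C2 would spread into the carbonyl, and that the trifluoromethyl group would strengthen that pull. The barrier should then stay below that of an unactivated amine oxide elimination. The forecaster expected C1-N4 to be stretched only moderately. It expected H2-O3 to be short already, since the proton transfer should be the advanced part of the event. The forecaster concluded that the transition state would be central, with the proton well on its way and the carbon-nitrogen bond only partly broken.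

Now to the calculation. What follows is electronic energy at ωB97M-V/def2-TZVP on geometries from B3LYP-D3(BJ)/def2-SVP in the gas phase wherever nothing else is named, with each barrier counted from the reactant at its lowest located minimum. Comparing the two sides of the step, the calculation gives a 12.1 kcal/mol reaction energy in electronic energy between the separate, relaxed molecules of the two sides at ωB97M-V/def2-TZVP//B3LYP-D3(BJ)/def2-SVP in the gas phase. The next question is the height of the transition state on the way to those products. Across the five methods, the barrier in electronic energy above the reactant at its lowest located minimum in the gas phase, always with the saddle point and the minima on both sides as optimised at B3LYP-D3(BJ)/def2-SVP, comes to 9.3 kcal/mol at B3LYP-D3(BJ)/def2-SVP, 13.1 kcal/mol at M06-2X/6-31G(d), 8.0 kcal/mol at PBE0-D3(BJ)/def2-SVP, 8.3 kcal/mol at PBE0-D3(BJ)/def2-TZVP and 11.8 kcal/mol at ωB97M-V/def2-TZVP. The blind forecast of 17.0 kcal/mol for the barrier in electronic energy above the reactant at its lowest located minimum at ωB97M-V/def2-TZVP//B3LYP-D3(BJ)/def2-SVP in the gas phase came out 5.2 kcal/mol too high.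

The geometry comes next, starting with the atom in transit. Between H2 and its new partner, the optimised structure has H2-O3 measuring 1.26 Å at the transition state, against H2-O3 measuring 0.98 Å at the product end of the path. The blind forecast of 1.25 Å for H2-O3 at the transition state came out 0.01 Å too short, which counts as a hit. The bond that H2 leaves shows H2-C2 measuring 1.12 Å at the reactant end of the path, and the path then brings H2-C2 measuring 1.36 Å at the transition state. The carbon-nitrogen bond is the remaining length to examine. The path starts with C1-N4 measuring 1.54 Å at the reactant end of the path and comes to C1-N4 measuring 1.62 Å at the transition state. The forecast of 1.85 Å for C1-N4 came out 0.23 Å too long.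

What remains is the look of the transition state, and for that the lengths give way to bond orders and charges. Charges are IAO charges and bond orders are Wiberg bond orders in the IAO basis, at B3LYP-D3(BJ)/def2-SVP. Around the hydrogen, the calculation has an H2-O3 bond order of 0.41 at the transition state and an H2-C2 bond order of 0.45. The two bonds of the carbon skeleton show a C1-N4 bond order of 0.79 and a C2-C1 bond order of 1.08. The atoms at the hydrogen's destination and the hydrogen itself can be read along the path as well. O3 carries a charge of -0.69 e on O3 at the reactant end of the path, then a charge of -0.53 e on O3 at the transition state. H2 carries a charge of 0.21 e on H2 at the reactant end of the path, then a charge of 0.26 e on H2 at the transition state.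

Each bond can now be placed on its own scale. H2-O3 stands at 46% of its change in bond order. H2-C2 stands at 49% of its change in bond order. C1-N4 stands at 13% of its change in bond order. The three forming and breaking bonds have made 36% of their change in bond order on average. The blind forecast that the transition state would be central does not hold: this is an early transition state.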